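`O=c1o[cH:2][cH:3][cH:6][c:4]1Cl.c1csc([C:1]#[CH:9])c1>>O=C1O[C@@H:2]2[CH:3]=[CH:6][C@@:4]1(Cl)[C:1](c1cccs1)=[CH:9]2`

`O=c1o[cH:2][cH:3][cH:6][c:4]1F.c1csc([C:1]#[CH:9])c1>>O=C1O[C@H:2]2[CH:3]=[CH:6][C@:4]1(F)[C:1](c1cccs1)=[CH:9]2`

The two reactions shown share their class: either one, taken from left to right as drawn, is a Diels-Alder reaction of a 2-pyrone with an alkyne.

Same in both reactions: the alkyne on the left-hand side, ethynylthiophene, with C1 bonded to the thiophene ring and C9 as the terminal carbon that carries hydrogen. Its partner on that side is the pyrone, a six-membered ring. Going round it from the ring oxygen, the atoms are C2, C3, C6 and C4, and C4 is bonded to the carbonyl carbon. The right-hand side of each reaction is one molecule, a bicyclic lactone.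

The right-hand side has two bonds that the left-hand side lacks: C4-C1 and C2-C9. No bond of the left-hand side is gone, but several change as drawn. C6-C3 rises to a double bond, while C4-C6 and C3-C2 each drop to a single bond. C1-C9 is a triple bond on the left and a double bond on the right. C2 and C4 are the bridgeheads of the product, joined through the ring oxygen and carbonyl carbon, through C3 and C6, and through C9 and C1.

The one group that is changed is the group on C4: the chloro group in the chloro member, the fluoro group in the fluoro member. On the left-hand side it stands on C4, between the carbonyl carbon and C6. On the right-hand side it stands on the same atom, which there also carries the new bond to C1. In both members, then, the group sits directly on an atom whose bonds change.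

Neither the kind of energy nor the medium changes: each number is an electronic reaction energy in the gas phase; a reaction energy is, for both members, the difference between the separate, relaxed molecules of the two sides, left-hand side subtracted from right-hand side; lower means further towards the negative; at 1.0 kcal/mol or less apart, two reaction energies are too close to call; the four numbers rest on the structures optimised at B3LYP-D3(BJ)/def2-SVP.

The chloro member has a reaction energy of -34.3 kcal/mol at B3LYP-D3(BJ)/def2-SVP, the fluoro member one of -38.3 kcal/mol: the fluoro member is lower in reaction energy by 4.0 kcal/mol.

The reaction energies at ωB97M-V/def2-TZVP are -36.5 kcal/mol (the chloro member) and -39.8 kcal/mol (the fluoro member): the fluoro member is lower in reaction energy by 3.3 kcal/mol.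

The fluoro member's reaction energy less the chloro member's equals the energy of an exchange on paper, in which the fluoro member's reaction runs forwards and the chloro member's backwards.

On going from B3LYP-D3(BJ)/def2-SVP to ωB97M-V/def2-TZVP the reaction energy of the chloro member shifts by -2.2 kcal/mol, the one of the fluoro member by -1.5 kcal/mol; the difference between the two changes by 0.7 kcal/mol, from -4.0 kcal/mol to -3.3 kcal/mol.

For this class the count runs over 533 pairs, which draw on 315 reactions: signs aside, the median is 1.9 kcal/mol for a reaction energy's shift and 0.4 kcal/mol for a difference's change, and 0.9 kcal/mol bounds the change in eight pairs out of ten; ranking is possible at B3LYP-D3(BJ)/def2-SVP for 414 pairs: at ωB97M-V/def2-TZVP the ranking comes out the same in 391, opposite in none, too close to call in 23; this pair was itself counted.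

For a pair of the class that was not counted, estimate the difference at ωB97M-V/def2-TZVP by the one at B3LYP-D3(BJ)/def2-SVP; eight times out of ten the two lie within 0.9 kcal/mol; the ranking is kept in 391 of 414 ranked pairs; for a single reaction energy the median shift is 1.9 kcal/mol, two times the difference's 0.4 kcal/mol or more; what is measured is the change of level, not the error of either level.

This pair: a change of 0.7 kcal/mol in the difference, within the 0.9 kcal/mol that covers eight pairs in ten; the ranking is the same both times: the fluoro member lies lower at B3LYP-D3(BJ)/def2-SVP and at ωB97M-V/def2-TZVP.

How often such an estimate holds was counted on some computed cases of the class; for further cases it may hold less often.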